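`C[C@@H]1[C@@H](C=O)[C@@H:8]2[CH:7]=[N:2][C@H:1]1[N:5]=[N:4]2>>C[C@@H]1[C@@H](C=O)[CH:8]=[CH:7][N:2]=[CH:1]1.[N:4]#[N:5]` and `C[C@@H]1[C@@H](CO)[C@@H:8]2[CH:7]=[N:2][C@H:1]1[N:5]=[N:4]2>>C[C@@H]1[C@@H](CO)[CH:8]=[CH:7][N:2]=[CH:1]1.[N:4]#[N:5]`.

The two reactions drawn here belong to one class: read from left to right, each is a retro-Diels-Alder loss of dinitrogen from the bridged adduct of an azine and an alkene or allene.

The single change: the formyl member has a formyl group on one ring carbon, and the hydroxymethyl member has a hydroxymethyl group on that same carbon. The rest of the drawing is shared. Each reactant is a bicyclic cage with bridgeheads C8 and C1, and three two-atom bridges run between them. One bridge is C7 and N2, joined by a double bond. One is N4 and N5, also joined by a double bond. The third is a pair of unlabelled carbons. The cage holds three six-membered rings. Of the two unlabelled carbons, the one bonded to C1 bears a methyl group, and the one bonded to C8 bears the changed group. That puts the changed group next to a reacting atom, on a carbon that keeps all its bonds. Two bonds break, C8-N4 and N5-C1, and none forms. N4-N5 rises to a triple bond. C8-C7 rises to a double bond, C1-N2 rises to a double bond, and N2-C7 drops to a single bond. The products are dinitrogen and a six-membered ring containing N2, with the methyl group and the changed group still in place.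

Both levels use one set of geometries, optimised at B3LYP-D3(BJ)/def2-SVP; the two barriers have the same kind of zero: the reactant at its lowest located minimum; a gap is called only where it is larger than 1.0 kcal/mol; the kind of energy and the medium stay the same throughout: electronic energy, in the gas phase.

The barriers at B3LYP-D3(BJ)/def2-SVP are 7.4 kcal/mol for the formyl member and 9.5 kcal/mol for the hydroxymethyl member: the formyl member has the lower barrier, by 2.1 kcal/mol.

For the formyl member the barrier at B3LYP-D3(BJ)/def2-TZVP is 6.1 kcal/mol, for the hydroxymethyl member it is 7.9 kcal/mol: the two lie 1.8 kcal/mol apart, and the formyl member has the lower barrier.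

Between B3LYP-D3(BJ)/def2-SVP and B3LYP-D3(BJ)/def2-TZVP the two barriers move by -1.3 kcal/mol (the formyl member) and -1.6 kcal/mol (the hydroxymethyl member): the gap (the hydroxymethyl member's barrier less the formyl member's) goes from +2.1 kcal/mol to +1.8 kcal/mol and so moves by 0.3 kcal/mol.

With 416 pairs of 385 reactions of this class counted, the same change of level moves a barrier by 1.3 kcal/mol in the median and a pair's gap by 0.1 kcal/mol, sizes without sign; eight of ten gaps move by 0.3 kcal/mol or less; of the 71 pairs whose gap is called at B3LYP-D3(BJ)/def2-SVP, the order at B3LYP-D3(BJ)/def2-TZVP is the same in 55, the reverse in none and too close to call in 16; this pair is among those counted.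

For a further pair of this class, what the gap is at B3LYP-D3(BJ)/def2-SVP serves as the estimate at B3LYP-D3(BJ)/def2-TZVP, and eight of ten stay within 0.3 kcal/mol of that; the barriers themselves move at least twice as far: 1.3 kcal/mol in the median against 0.1 kcal/mol; these numbers leave aside how near either level comes to the truth.

The gap of this pair moves by 0.3 kcal/mol, which lies within the 0.3 kcal/mol that covers eight cases of ten; and the order stands: the lower barrier is the formyl member's at B3LYP-D3(BJ)/def2-SVP and at B3LYP-D3(BJ)/def2-TZVP.

How often such an estimate holds was counted on some computed cases of the class; for further cases it may hold less often.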